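Reading `c1ccc([C:6]2=[CH:2][C@@H:3]3CC[C@H:7]2[C:1]3=[O:9])cc1>>[O+:9]#[C-:1].c1ccc([C:6]2=[CH:7]CC[CH:3]=[CH:2]2)cc1` from the left, the carbonyl carbon C1, double-bonded to O9, is held between the ring carbons C3 and C7, each of which carries one hydrogen. A phenyl group sits on C6, the alkene carbon next to C7, and the other alkene carbon, C2, is next to C3. As drawn, from left to right, this step is a cheletropic loss of carbon monoxide from a cyclic ketone to a diene. The left side is one molecule, the bridged bicyclic ketone `[O:9]=[C:1]1[C@@H:7]2CC[C@H:3]1[CH:2]=[C:6]2c1ccccc1`. C3 and C7 are its bridgeheads, the carbonyl carbon is the one-atom bridge between them, the alkene carbons form a two-carbon bridge, and two methylene groups form another. The right side is two molecules. One is carbon monoxide `[C-:1]#[O+:9]`, made up of C1 and O9, drawn with a triple bond, a formal negative charge on C1 and a formal positive charge on O9. The other is the diene `[CH:3]1=[CH:2][C:6](c2ccccc2)=[CH:7]CC1`, a six-membered ring with a phenyl group on it. C3-C1 breaks, and C7-C1 breaks. C3-C2 rises to a double bond, C6-C7 rises to a double bond, and C2-C6 drops to a single bond. The phenyl group now stands on an inner carbon of the diene. Geometries, harmonic frequencies and energies are all computed at B3LYP-D3(BJ)/def2-SVP in the gas phase; in this class one molecule becomes two; the two reaction energies told here are taken between the separate, relaxed molecules of the two sides, as the product side's energy less the reactant side's. In electronic energy the reaction energy is 12.1 kcal/mol, with zero-point energy 8.0 kcal/mol: this step's correction comes to -4.1 kcal/mol. Splitting one molecule into two turns some vibrations into free motion; each vibration holds zero-point energy even at absolute zero, and the product side carries less of that energy. Taking every class together, over 8,144 computed steps in which one molecule becomes two, none larger than 24 non-hydrogen atoms, the median of the corrections is -3.8 kcal/mol and four in five fall between -5.0 kcal/mol and -2.4 kcal/mol; without a class to go by, the estimate is the electronic reaction energy less 3.8 kcal/mol, give or take 1.4 kcal/mol. Set apart as this class, 454 counted steps show a median correction of -4.1 kcal/mol, with -4.3 kcal/mol to -3.8 kcal/mol for four in five; the step told here stands inside that range. With the class known, take 4.1 kcal/mol off a further step's electronic reaction energy to get the one with zero-point energy, with a margin of 0.3 kcal/mol, as far as that range reaches from the median; the two margins come from how far the corrections scatter; the error of the level itself is in neither. The coarser rule, worked on this step, gives 8.3 kcal/mol where the calculation has 8.0 kcal/mol: 0.3 kcal/mol apart, inside the coarser rule's margin of 1.4 kcal/mol. The class's rule on this step: 12.1 kcal/mol less 4.1 kcal/mol gives 8.0 kcal/mol, which is the computed value to the tenth; here the class's rule comes nearer.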